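A: The bonds to make and break are those of `C[S@:3](=[O:8])[CH2:2][CH2:1]c1ccc(OC(F)(F)F)cc1>>C[S:3][OH:8].FC(F)(F)Oc1ccc([CH:1]=[CH2:2])cc1`: H1-O8 forms, H1-C1 breaks and C2-S3 breaks.

B: And C1-C2?

A: C1-C2 rises to a double bond: it is drawn single in the reactant and double in the product.

B: Read the reactant for me. What stands on sulfur?

A: S3 carries a methyl group, the oxygen O8 and the methylene carbon C2, and it is drawn as a stereocentre. C2 is bonded to C1, a benzylic carbon, and C1 bears the benzene ring with the trifluoromethoxy group para to it. H1 is one of the two hydrogens on C1.

B: How are the oxygen and that hydrogen connected?

A: In the reactant O8 and H1 are joined through S3, C2 and C1, one chain of five atoms.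

B: Does the step need a base from outside?

A: The oxygen that takes H1 is O8, on the same molecule, so one molecule goes in and two come out.

B: What are the two products?

A: On one side stands a sulfenic acid, with the methyl group on S3 and with O8 carrying the former H1. On the other side stands a styrene, with C1 and C2 as its vinyl carbons and the ring and its trifluoromethoxy group unchanged.

B: And the stereocentre at S3?

A: The product sulfur carries two substituents, the methyl group and O8, so the stereocentre is gone as drawn.

B: How high is the pass that carries all this?

A: No structure was relaxed in a solvent: each number there rests on single points at the gas-phase geometries and is set against the gas phase; energies are electronic, at B3LYP-D3(BJ)/def2-SVP, the barrier counted from the minimum at the reactant end of the path; 0.5 kcal/mol or less counts as about the same. The calculation gives a barrier of 23.7 kcal/mol in the gas phase.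

B: In acetonitrile the conductor-like model raises the barrier by 0.9 kcal/mol and SMD leaves it unchanged to the tenth of a kcal/mol: the second counts as about the same as in the gas phase.

A: The trifluoromethoxy group lies outside the named atoms, and its bonds stand as drawn on both sides.

B: In toluene the conductor-like model raises the barrier by 0.4 kcal/mol and SMD lowers it by 0.1 kcal/mol: both count as about the same as in the gas phase.

A: The methyl group on S3 lies outside the named atoms as well, and it ends on the same sulfur in the sulfenic acid.

B: Between the two solvents in the conductor-like model the barrier differs by 0.5 kcal/mol, which counts as about the same.

A: The charges are IAO charges.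

B: The named atoms are the benzylic carbon C1, the methylene carbon C2, the sulfur S3, the hydrogen H1 on C1 and the oxygen O8 on S3: H1-O8 forms, H1-C1 and C2-S3 break, S3-O8 drops to a single bond, and C1-C2 rises to a double bond.

A: Signs aside, the named atoms bear 0.50 e less charge at the transition state than at the reactant end of the path.

B: In every 100 steps computed alike whose named atoms bear over 0.10 e less charge, signs aside, at the transition state, acetonitrile in the conductor-like model lowers the barrier in 31, raises it in 34 and leaves it about the same in 35: this step belongs to the 34 with the higher barrier; in SMD acetonitrile leaves this step's barrier about the same. With the geometries unchanged, a better level, ωB97M-V/def2-TZVP, gives this step a gas-phase barrier of 34.1 kcal/mol.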